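`n1nc(oc1[CH2:1][N:6]([CH2:7]c1c(cc(C#N)cc1)F)[C:4]([CH2:2][S:3]c1ccccc1Cl)=[O:5])N`

The bond C4-N6 is the part that moves in this molecule: `n1nc(oc1[CH2:1][N:6]([CH2:7]c1c(cc(C#N)cc1)F)[C:4]([CH2:2][S:3]c1ccccc1Cl)=[O:5])N`. The step is a turn around the carbon-nitrogen bond in a tertiary amide. No bond forms or breaks, and the start and end are drawn alike. The carbonyl carbon C4 carries the oxygen O5 and the methylene carbon C2, and C2 leads through the sulfur S3 to a benzene ring with chlorine beside the point of attachment. N6 carries the methylene carbons C1 and C7. C1 leads to an oxadiazole ring bearing an amino group, and C7 leads to a benzene ring with fluorine beside the point of attachment and a nitrile group opposite it. Around the axis, O5 and C2 stand at the carbon end, while C1 and C7 stand at the nitrogen end. A neural network potential named OrbMol v2 supplied the structures and energies. The drawing leaves several matters open. Which group on N6 faces O5 at the outset, and which at the finish? How far does C4-N6 stretch at the top? What shape does the nitrogen take there? Does the sulfur arm on C4 stay still during the turn? What is the barrier? The arrangement of the groups comes first. At the outset C1 stands on the side of O5, and at the finish C7 does. At the top the torsion O5-C4-N6-C7 comes to 59°; it is about 180° at the outset and about -5° at the finish, and the torsion angle O5-C4-N6-C1 reads -80° at the top, against about -5° at the outset and about -170° at the finish. At the top C1 and C7 straddle the carbonyl plane and lean toward O5. The bonds of the amide come next. At the top C4-N6 is 1.44 Å; it is 1.37 Å at the outset and 1.37 Å at the finish. At the outset C4-O5 is 1.22 Å, at the top 1.20 Å, at the finish 1.22 Å. The geometry at the nitrogen follows. At the top the sum of the three bond angles at N6 comes to about 345°; it is 360° at the outset and 358° at the finish. Just one of the two paths over the top was followed. The sulfur arm remains. A turn about C4-C2 comes with the motion: the dihedral angle N6-C4-C2-S3 goes from about 115° at the outset to 154° at the top and to about 175° at the finish. C4-C2 is 1.52 Å at the top, against 1.52 Å at the outset and 1.53 Å at the finish. The energies complete the account. The zero is the starting minimum, in gas-phase electronic energy. The path crosses a saddle point 20.1 kcal/mol above the start. The barrier rests on one starting conformer. The step ends 1.3 kcal/mol above its start, and the same summit presents a barrier of 18.8 kcal/mol for the way back. The potential approximates ωB97M-V in def2-TZVPD.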